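The reaction `C[CH2:1][OH:5].C[C@@H](Cl)[CH:7]=[O:2]>>C[CH:1]=[O:5].C[C@@H](Cl)[CH2:7][OH:2]` requires H1-C7 and H5-O2 to form and H1-C1 and O5-H5 to break. H1 passes from C1 to C7, and H5 passes from O5 to O2. C1-O5 rises to a double bond and C7-O2 drops to a single bond, each as drawn. The chlorine-bearing carbon beside the carbonyl carbon C7 keeps its substituents on both sides of the equation, and none of its bonds stands among those to be made or broken. The step drawn here, read from left to right, is an uncatalysed transfer of two hydrogens from an alcohol to a carbonyl group.

The saddle point and the minima on both sides were optimised at B3LYP-D3(BJ)/def2-SVP, and every other level discussed here is a single point on those structures. Three questions are open. How high is the saddle point above the alcohol and the carbonyl compound when they are apart? How far does that barrier differ from one level to the next? And what happens to the reaction energy across the same levels? The level is B3LYP-D3(BJ)/def2-SVP in the gas phase, the energies are given in electronic energy and a barrier is counted from the separated molecules, unless something else is named.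

For the level of the optimisation, the calculation gives a barrier of 16.2 kcal/mol in electronic energy above the separated molecules at B3LYP-D3(BJ)/def2-SVP in the gas phase. The step as drawn has a reaction energy that comes to -4.9 kcal/mol in electronic energy between the separate, relaxed molecules of the two sides at B3LYP-D3(BJ)/def2-SVP in the gas phase.

The next level keeps the functional of the optimisation and changes only the basis set. This single point yields a barrier of 19.8 kcal/mol in electronic energy above the separated molecules at B3LYP-D3(BJ)/6-31G(d)//B3LYP-D3(BJ)/def2-SVP in the gas phase. In electronic energy in the gas phase, the change from B3LYP-D3(BJ)/def2-SVP to B3LYP-D3(BJ)/6-31G(d)//B3LYP-D3(BJ)/def2-SVP raises the barrier, counted from the separated molecules, by 3.6 kcal/mol. The two sides of the equation are then separated by a reaction energy that comes to -4.5 kcal/mol in electronic energy between the separate, relaxed molecules of the two sides at B3LYP-D3(BJ)/6-31G(d)//B3LYP-D3(BJ)/def2-SVP in the gas phase.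

The remaining level differs from the level of the optimisation in both functional and basis set. Its single point on the same structures returns a barrier of 24.0 kcal/mol in electronic energy above the separated molecules at M06-2X/6-311+G(d,p)//B3LYP-D3(BJ)/def2-SVP in the gas phase. In electronic energy in the gas phase, the change from B3LYP-D3(BJ)/def2-SVP to M06-2X/6-311+G(d,p)//B3LYP-D3(BJ)/def2-SVP raises the barrier, counted from the separated molecules, by 7.8 kcal/mol. For the two sides of the equation, this single point has a reaction energy that comes to -4.7 kcal/mol in electronic energy between the separate, relaxed molecules of the two sides at M06-2X/6-311+G(d,p)//B3LYP-D3(BJ)/def2-SVP in the gas phase.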